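`[CH:1]#[N+:8][O-:7].CC(C)N(C)[C:9]#[N:3]>>CC(C)N(C)[c:9]1[o:7][n:8][cH:1][n:3]1`

`[CH:1]#[N+:8][O-:7].CCN(C)[C:9]#[N:3]>>CCN(C)[c:9]1[o:7][n:8][cH:1][n:3]1`

As drawn, from left to right, either reaction is a 1,3-dipolar cycloaddition of a nitrile oxide to a cyano group.

One group differs between the two drawings: the isopropyl member has an isopropyl group where the ethyl member has an ethyl group. The nitrile oxide is the same molecule in both: C1 carries one hydrogen and a triple bond to N8, N8 has a positive formal charge and is bonded to O7, and O7 has a negative formal charge. The other molecule holds a cyano group, with C9 triple-bonded to N3. C9 is bonded to an amine nitrogen, and that nitrogen also bears a methyl group and the group that differs. So the changed group stands on an atom next to C9, and none of its own atoms is a reacting atom. For both members, two bonds form in the same step: C1-N3 and O7-C9. No bond breaks as drawn. C1-N8 and N3-C9 start as triple bonds and end as bonds of the ring. Each product is a ring of five atoms, running C9, O7, N8, C1, N3, with the hydrogen on C1 and the amine nitrogen on C9, outside the ring.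

Both members' barriers are counted from the separated molecules; electronic energy and the gas phase apply to every barrier here; no lower barrier is named where the two lie within 1.0 kcal/mol; no structure is optimised anew for either level: the geometries are those of B3LYP-D3(BJ)/def2-SVP.

The barriers at M06-2X/def2-TZVP are 16.8 kcal/mol for the isopropyl member and 15.7 kcal/mol for the ethyl member; the gap is 1.1 kcal/mol, and the lower barrier is the ethyl member's.

At ωB97M-V/def2-TZVP the barrier is 14.8 kcal/mol for the isopropyl member and 13.9 kcal/mol for the ethyl member, a gap of 0.9 kcal/mol: too close to call.

The barriers move by -2.0 kcal/mol for the isopropyl member and by -1.8 kcal/mol for the ethyl member between M06-2X/def2-TZVP and ωB97M-V/def2-TZVP; with its sign, as the ethyl member's barrier less the isopropyl member's, the gap reads -1.1 kcal/mol and then -0.9 kcal/mol: a move of 0.2 kcal/mol.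

Among 60 counted pairs that 45 reactions of the class form, 2.9 kcal/mol is the median size of a barrier's move and 0.3 kcal/mol that of a gap's; eight of ten gaps move by 0.8 kcal/mol or less; among the 42 pairs with a called gap at M06-2X/def2-TZVP the order is the same at ωB97M-V/def2-TZVP for 39, the other way round for none and too close to call for 3; the count takes in this pair too.

With a further pair of the class in view, the gap at M06-2X/def2-TZVP carries over to ωB97M-V/def2-TZVP as it is, within 0.8 kcal/mol in eight cases of ten; against a gap's 0.3 kcal/mol, a barrier's own median move is 2.9 kcal/mol: twice as much or more; none of these numbers says how accurate either level is.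

Worked on this pair: a move of 0.2 kcal/mol, within the allowance of 0.8 kcal/mol; the ethyl member has the lower barrier at M06-2X/def2-TZVP; at ωB97M-V/def2-TZVP the two are too close to call.

How often such an estimate holds was counted on some computed cases of the class; for further cases it may hold less often.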